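In `C/[C:5](N)=[C:2](\N)C[C:8](=O)[OH:7]>>C[C:5](N)([OH:7])[C:2]1(N)C[C:8]1=O` an amino group sits on C5 and another on C2, and these two atoms are the ends of a carbon-carbon double bond. C5 also carries a methyl group. C2 also carries a methylene carbon, and that carbon leads on to C8, the carbon of a carboxylic acid group whose hydroxyl oxygen is O7. This step is classed by the bonds that change in it: a carbon-carbon bond forms, a carbon-oxygen bond forms, a carbon-oxygen bond breaks and a carbon-carbon double bond becomes a single bond; the other members are steps that start from one molecule, taken from a public data set and computed anew, that share this pattern. In the steps of one class the same bonds change and the same ones share an atom; the members have at most 10 non-hydrogen atoms.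

What is the starting molecule? The reactant `C/C(N)=C(\N)CC(=O)O` is a single open-chain carboxylic acid with two amino groups on its carbon-carbon double bond, and no other molecule takes part.

Which bonds change, and between which atoms? Two bonds form and one breaks. C8-O7 breaks, which takes the hydroxyl oxygen off the acid carbon. C5-O7 forms, and C8-C2 forms across the methylene carbon. C2-C5 drops to a single bond.

What is new in the product? The product `C[C:5](N)([OH:7])[C:2]1(N)C[C:8]1=O` is a cyclopropanone: a ring of three carbon atoms holds C2, the methylene carbon and the carbonyl carbon C8, and C2 bears its amino group in that ring. C5 now bears a hydroxyl group beside its methyl and amino groups.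

What shape do the reacting atoms take at the saddle point? There, C2, C5, O7 and C8 form a ring of four atoms.

Counted from the minimum at the reactant end of the path: electronic energies, gas phase, geometries from B3LYP-D3(BJ)/def2-SVP throughout.

The barrier of this step: 78.4 kcal/mol at B3LYP/def2-SVP; 77.7 kcal/mol at B3LYP-D3(BJ)/def2-SVP; the move, -0.7 kcal/mol. Of its class 125 steps are computed alike: for them that move has a median of -0.6 kcal/mol, and eight of ten lie between -1.5 kcal/mol and +0.1 kcal/mol: this step lies inside that span. The class moves by -0.6 kcal/mol in the median, by less than its allowance; on a single step the median may help or not; the barrier at B3LYP-D3(BJ)/def2-SVP of a next step computed alike is estimated by its barrier at B3LYP/def2-SVP with the class's median added, give or take 0.9 kcal/mol: eight of ten or more of the counted steps lay inside. With nothing added this step's barriers at B3LYP/def2-SVP and at B3LYP-D3(BJ)/def2-SVP lie 0.7 kcal/mol apart; adding the median gives 77.8 kcal/mol and leaves 0.1 kcal/mol: within the allowance. This step belongs to the 125 steps counted.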